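How many ways can this methyl-bearing ring diene and this carbamoyl-bearing alkene join, and which way comes with the lowest barrier?

Let us start with what the drawings show. The diene is `C[C:2]1=[CH:6]CC[CH:3]=[CH:5]1`, a six-membered ring in which C6-C2 and C5-C3 are the double bonds, joined through C2-C5. A methyl group sits on C2, so C6 stands right beside the methyl-bearing carbon, while C3 stands at the other end of the diene, beside C5. The partner is `NC(=O)[CH:8]=[CH2:9]`, with the carbamoyl group on C8 and a methylene end at C9.

The ends of the diene, C6 and C3, each have to bond to one of these two alkene carbons, and there the fork opens. In the meta pairing, `C[C:2]1=[CH:6]CC[CH:3]=[CH:5]1.NC(=O)[CH:8]=[CH2:9]>>C[C:2]1=[CH:5][C@H:3]2CC[C@@H:6]1[C@H:8](C(N)=O)[CH2:9]2`, C6-C8 and C3-C9 form. In the para pairing, `C[C:2]1=[CH:6]CC[CH:3]=[CH:5]1.NC(=O)[CH:8]=[CH2:9]>>C[C:2]1=[CH:5][C@H:3]2CC[C@@H:6]1[CH2:9][C@@H:8]2C(N)=O`, C6-C9 and C3-C8 form. Either way C2-C5 rises to a double bond, while C6-C2, C5-C3 and C8-C9 drop to single bonds.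

Each pairing also comes in two forms: exo, where the carbamoyl group points away from the diene's two inner carbons, and endo, where it points towards them. That makes four paths, each with a ring of six reacting atoms at its transition state. How far have the new bonds come at each one, and how high is each barrier?

The bond orders are of Wiberg's kind, in the IAO basis and the charges are IAO charges, at B3LYP-D3(BJ)/def2-SVP. Take the meta pairing in its exo form. On average the two forming bonds stand at 35% of their change in bond order at the transition state of the exo meta path. The same structure shows a synchronicity of 0.82 at the transition state of the exo meta path. For the energies, energies are given in electronic energy at ωB97M-V/def2-TZVP//B3LYP-D3(BJ)/def2-SVP in the gas phase and a barrier is counted from the separated molecules, unless something else is named. This path has a barrier of 18.8 kcal/mol in electronic energy above the separated molecules at ωB97M-V/def2-TZVP//B3LYP-D3(BJ)/def2-SVP in the gas phase on the exo meta path.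

Now the para pairing, again in its exo form. On average the two forming bonds stand at 34% of their change in bond order at the transition state of the exo para path. Its structure shows a synchronicity of 0.76 at the transition state of the exo para path, and the path has a barrier of 18.1 kcal/mol in electronic energy above the separated molecules at ωB97M-V/def2-TZVP//B3LYP-D3(BJ)/def2-SVP in the gas phase on the exo para path. Setting these two side by side, the barrier in electronic energy above the separated molecules at ωB97M-V/def2-TZVP//B3LYP-D3(BJ)/def2-SVP in the gas phase on the exo para path, 18.1 kcal/mol, and that on the exo meta path, 18.8 kcal/mol, are about the same.

Next come the endo forms, meta pairing once more to begin with. On average the two forming bonds stand at 35% of their change in bond order at the transition state of the endo meta path. Here the structure shows a synchronicity of 0.80 at the transition state of the endo meta path, and the path has a barrier of 17.5 kcal/mol in electronic energy above the separated molecules at ωB97M-V/def2-TZVP//B3LYP-D3(BJ)/def2-SVP in the gas phase on the endo meta path. Within the meta pairing, the barrier in electronic energy above the separated molecules at ωB97M-V/def2-TZVP//B3LYP-D3(BJ)/def2-SVP in the gas phase on the exo meta path, 18.8 kcal/mol, is higher than that on the endo meta path, 17.5 kcal/mol.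

The last of the four is the para pairing in its endo form. On average the two forming bonds stand at 35% of their change in bond order at the transition state of the endo para path. Its structure shows a synchronicity of 0.77 at the transition state of the endo para path, and the path has a barrier of 16.8 kcal/mol in electronic energy above the separated molecules at ωB97M-V/def2-TZVP//B3LYP-D3(BJ)/def2-SVP in the gas phase on the endo para path.

So which of the four has the lowest barrier? All together, the paths show a range of 2.0 kcal/mol between the lowest and the highest value of the barrier in electronic energy above the separated molecules at ωB97M-V/def2-TZVP//B3LYP-D3(BJ)/def2-SVP in the gas phase in the series. The barrier in electronic energy above the separated molecules at ωB97M-V/def2-TZVP//B3LYP-D3(BJ)/def2-SVP in the gas phase of the endo para path and that of the endo meta path lie 0.7 kcal/mol apart, which counts as about the same. The endo para path and the endo meta path lie too close to name a winner.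

What sets the transition states apart? Which new bond has come further on the para side? C6-C9 is further along than C3-C8 at the transition state of the exo para path, and at the transition state of the endo para path, C6-C9 is further along than C3-C8. And where do the transition states stand along their paths? The transition state is early in all four paths.

What of the products? In rising order of the reaction energy in electronic energy between the separate, relaxed molecules of the two sides at ωB97M-V/def2-TZVP//B3LYP-D3(BJ)/def2-SVP in the gas phase: the endo meta path, -39.9 kcal/mol, and the exo para path, -39.9 kcal/mol, and the exo meta path, -39.7 kcal/mol, and the endo para path, -39.3 kcal/mol, about the same.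

Beside the endo barriers above, you can set two values from the method of the geometries: a barrier of 9.9 kcal/mol in electronic energy above the separated molecules at B3LYP-D3(BJ)/def2-SVP in the gas phase on the endo meta path and a barrier of 9.4 kcal/mol in electronic energy above the separated molecules at B3LYP-D3(BJ)/def2-SVP in the gas phase on the endo para path.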